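`COC(=O)c1cc[c:3]([N+:4]#[C-:2])cc1>>COC(=O)c1cc[c:3]([C:2]#[N:4])cc1`

`c1co[c:3]([N+:4]#[C-:2])n1>>c1co[c:3]([C:2]#[N:4])n1`

Read from left to right, both reactions drawn here are of one class: each is a rearrangement of an isocyanide to a nitrile.

Note to self, start with the constant part: the reacting unit is the same in both. Each reactant has a ring carbon, C3, bound to the isocyano group through N4, with a formal plus on N4 and a formal minus on the terminal carbon C2. In both reactions C3-C2 forms and C3-N4 breaks. The two-atom unit stays on the ring but is now attached by its other end, and N4 becomes the terminal atom.

The thing that varies is the group on N4, and C3 belongs to it. That puts the change right on an atom that loses a bond, and C3 is the ring atom that swaps partners. In the 4-(methoxycarbonyl)phenyl member the group is a six-membered benzene ring, with a methoxycarbonyl group para to C3, well away from the reacting atoms. In the oxazol-2-yl member it is a five-membered oxazole ring. There C3 sits between the ring oxygen and the ring nitrogen, both directly bonded to it, and the other two ring carbons carry hydrogen. The products are the matching neutral nitriles, each with a cyano group on C3: the para ester-substituted benzonitrile and the cyano-substituted oxazole.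

The zero of both barriers is the reactant at its lowest located minimum; the numbers compared are electronic energies in the gas phase; a gap is called only where it is larger than 1.0 kcal/mol; the geometries come from B3LYP-D3(BJ)/def2-SVP for both levels.

The barriers at B3LYP-D3(BJ)/def2-SVP are 42.4 kcal/mol for the 4-(methoxycarbonyl)phenyl member and 40.1 kcal/mol for the oxazol-2-yl member; the oxazol-2-yl member's is the lower by 2.3 kcal/mol.

At ωB97M-V/def2-TZVP the calculation gives 37.4 kcal/mol for the 4-(methoxycarbonyl)phenyl member and 36.7 kcal/mol for the oxazol-2-yl member; at 0.7 kcal/mol apart the two are too close to call.

Between B3LYP-D3(BJ)/def2-SVP and ωB97M-V/def2-TZVP the two barriers move by -5.0 kcal/mol (the 4-(methoxycarbonyl)phenyl member) and -3.4 kcal/mol (the oxazol-2-yl member); with its sign, as the oxazol-2-yl member's barrier less the 4-(methoxycarbonyl)phenyl member's, the gap reads -2.3 kcal/mol and then -0.7 kcal/mol: a move of 1.6 kcal/mol.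

For the 134 pairs counted in this class, which 132 reactions make up, barriers move by 5.0 kcal/mol in the median, gaps by 0.1 kcal/mol, each taken without its sign; in eight of ten pairs the gap moves by 0.3 kcal/mol at most; 17 of the pairs have a gap that is called at B3LYP-D3(BJ)/def2-SVP: at ωB97M-V/def2-TZVP the order is kept in 7 of these, turned round in none and too close to call in 10; this pair is one of those counted.

If a further pair of this class is in question, the gap at ωB97M-V/def2-TZVP is usually found within 0.3 kcal/mol of the gap at B3LYP-D3(BJ)/def2-SVP; a barrier by itself moves by 5.0 kcal/mol in the median, at least twice as far as a gap (0.1 kcal/mol); what is counted is how the change of level carries through a pair, not the error of either level.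

For this pair the gap's move is 1.6 kcal/mol: beyond the 0.3 kcal/mol of eight in ten; and the order that is called at B3LYP-D3(BJ)/def2-SVP cannot be called at ωB97M-V/def2-TZVP.

How often such an estimate holds was counted on some computed cases of the class; for further cases it may hold less often.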